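`CS(=O)(=O)[N:6]=[N+:2]=[N-:1].c1coc([C:3]#[CH:8])c1`

The single change between the two structures is the group on N6: the azide `CS(=O)(=O)N=[N+]=[N-]` carries a methylsulfonyl group there, the azide `[N-]=[N+]=Nc1c(F)c(F)c(F)c(F)c1F` a pentafluorophenyl group. Everything else is held fixed. Each azide meets the same partner, `[CH:8]#[C:3]c1ccco1`, whose terminal carbon C8 bears hydrogen and whose inner carbon C3 bears the furan ring. For the methylsulfonyl member the reaction as drawn is `CS(=O)(=O)[N:6]=[N+:2]=[N-:1].c1coc([C:3]#[CH:8])c1>>CS(=O)(=O)[n:6]1[n:2][n:1][cH:8][c:3]1-c1ccco1`, and the pentafluorophenyl member goes through the same labelled atoms to `Fc1c(F)c(F)c(-[n:6]2[n:2][n:1][cH:8][c:3]2-c2ccco2)c(F)c1F`. Two bonds form in each: N6-C3 and N1-C8. The varied group stands directly on a reacting atom, one that gains a bond, and it stays on N6 in both products. Each product holds a new five-membered ring of three nitrogen atoms and two carbon atoms. C3-C8, drawn triple in the partner, is a ring bond there.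

Three things are open. What does exchanging the group on N6 do to the barrier? Does the exchange show at the transition state? And where does the step of each member end?

Unless something else is named, an energy here is an electronic energy at ωB97M-V/def2-TZVP on geometries from B3LYP-D3(BJ)/def2-SVP in the gas phase and a barrier is counted from the separated molecules. Turning to the barrier, from the methylsulfonyl member to the pentafluorophenyl member the barrier in electronic energy above the separated molecules at ωB97M-V/def2-TZVP//B3LYP-D3(BJ)/def2-SVP in the gas phase goes down by 3.4 kcal/mol, from 19.5 kcal/mol to 16.1 kcal/mol.

Next come the two saddle points, described in the same terms for both members. The varied group stands on N6. The bond to ask about next is N6-C3, the one that this atom gains; then comes N1-C8, at the other end of the azide chain. The bond orders are of Wiberg's kind, in the IAO basis, at B3LYP-D3(BJ)/def2-SVP. How far has each of these bonds come in the methylsulfonyl member, how far in the pentafluorophenyl member, and how evenly do they change? On the place of the saddle point along the path, the transition state is early in both members. Set side by side, the two members are about the same in the mean share of their change in bond order that the two forming bonds have made, the share of its change in bond order that N6-C3 has made, the share of its change in bond order that N1-C8 has made and the synchronicity, all at the transition state.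

What remains is the other end of the path, the two products against their separated starting molecules. The reaction energy in electronic energy between the separate, relaxed molecules of the two sides at ωB97M-V/def2-TZVP//B3LYP-D3(BJ)/def2-SVP in the gas phase for the methylsulfonyl member, -64.6 kcal/mol, is higher than that for the pentafluorophenyl member, -71.6 kcal/mol. The two saddle points can also be read on the energy surface of the geometry optimisation itself: the barrier in electronic energy above the separated molecules at B3LYP-D3(BJ)/def2-SVP in the gas phase for the pentafluorophenyl member, 9.5 kcal/mol, is lower than that for the methylsulfonyl member, 11.9 kcal/mol.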